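What the forecaster could see was the drawn reaction, `OC(O)[C:3](=[O:4])[O:2][CH:9]=[CH2:1]>>OC(O)[C:3]([OH:4])=[O:2].[CH:1]#[CH:9]`, the bonds that change, and the method to be used; what it could not see was any length, bond order or energy of the calculation. The reactant `[CH2:1]=[CH:9][O:2][C:3](=[O:4])C(O)O` is a vinyl ester. Its ester oxygen O2 is bonded to the vinyl carbon C9, and C9 is doubly bonded to the terminal carbon C1, which bears H1. On the other side of O2 stands the carbonyl carbon C3 with its carbonyl oxygen O4 and a dihydroxymethyl group. The products are the acid `[O:2]=[C:3]([OH:4])C(O)O` and `[CH:1]#[CH:9]`. Between the two drawings O4-H1 forms, while C1-H1 breaks and C9-O2 breaks. The atoms O4, C3, O2, C9, C1 and H1 are the ones involved, and at the transition state they make up a ring of six atoms.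

The forecaster reasoned that the step is an ester elimination in which the carbonyl oxygen takes a hydrogen while the carbon-oxygen bond of the ester is given up. It argued that two things should make this case harder than the elimination of an alkyl ester. To the forecaster, the hydrogen on a doubly bonded carbon should be bound more strongly. It also thought that the vinylic carbon-oxygen bond would be strengthened by the neighbouring double bond. The forecaster expected a further cost from a ring that would have to hold a fragment bending toward linearity. It judged that the dihydroxymethyl group might make the departing acid group a somewhat better leaving group, which would take a little off the barrier. From all this the forecaster expected a barrier well above that of the alkyl ester eliminations. The forecaster assumed that turning a double bond into a triple bond would be costly, so it expected the transition state to look like the products. It therefore expected C9-O2 to be strongly stretched and expected H1 to lie closer to O4 than to C1. Its guess for the look of the transition state was late.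

The RGD1 data set reports no path followed from this saddle point at a DFT level; it assigned the saddle point to this reaction with a trained classifier. The saddle point and the energies are the set's: electronic energies at B3LYP-D3/TZVP in the gas phase, each side as the set optimised it, each molecule on its own. Ours, at B3LYP-D3(BJ)/def2-SVP on the set's geometries, are the bond orders (Wiberg, IAO basis) and the IAO charges.

The geometry of the saddle point comes before the energies. For the bond that takes up the hydrogen, the optimised structure has O4-H1 at 1.18 Å at the transition state. On this length, the forecast of 1.20 Å for O4-H1 is 0.02 Å longer than the calculated value and counts as a hit. The bond that gives the hydrogen up is found with C1-H1 at 1.43 Å. The remaining breaking bond joins the vinyl group to the ester oxygen, and the saddle point shows C9-O2 at 1.98 Å. The forecast of 2.10 Å for C9-O2 is 0.12 Å longer than the calculated value and counts as a hit.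

The energies are the next question. The climb comes out as a barrier above the reactant that comes to 58.7 kcal/mol. As to the height, the blind forecast of 62.0 kcal/mol for the barrier lies 3.3 kcal/mol over the calculated value. The two sides are set apart by a 32.2 kcal/mol reaction energy. For the back reaction, acid and acetylene face a reverse barrier of 26.6 kcal/mol above the separate products.

How far has each bond come at the saddle point? The bond orders speak to this. The new bond to hydrogen carries a bond order of 0.46 for O4-H1 at the transition state, and for the two breaking bonds the bond order of C1-H1 at the transition state, 0.37, and that of C9-O2, 0.36, are about the same. Within the carboxyl group and the vinyl group the calculation also finds a bond order of 1.53 for C3-O2 at the transition state, a bond order of 1.33 for C3-O4 and a bond order of 2.36 for C9-C1. Expressed as shares of each bond's own change: O4-H1 stands at 56% of its change in bond order, and C1-H1 stands at 60% of its change in bond order. For the bond to the ester oxygen, C9-O2 stands at 63% of its change in bond order. At the transition state, C1-H1 and O4-H1 are about equally far along, and at the transition state, C9-O2 and C1-H1 are about equally far along. Over the three bonds, the three forming and breaking bonds have made 60% of their change in bond order on average at the transition state. Regarding the position of the saddle point between the two sides, the blind forecast that the transition state would be late does not hold: this is a central transition state.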